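`c12cc(-c3c(Cl)cccc3Cl)[c:1]([n:6]c1nc(nc2)C)[NH:2][C:4]([CH2:5]SCC)=[O:3]`

Look at the rings first: a pyridine ring and a pyrimidine ring share an edge, and a phenyl ring, with a chlorine on each carbon flanking the join, hangs by a single bond from the pyridine carbon beside C1. A methyl group sits on the pyrimidine carbon between its ring nitrogens, and N6 is the pyridine nitrogen bonded to C1. C1 also carries N2, which bears H2 and joins the carbonyl carbon C4, and C4 leads through the methylene C5 to a sulfur with an ethyl group. Here is the molecule, for your question of what it costs to turn its amide:

`c12cc(-c3c(Cl)cccc3Cl)[c:1]([n:6]c1nc(nc2)C)[NH:2][C:4]([CH2:5]SCC)=[O:3]`

Read the moving part off it: C4-N2, with O3 on C4 and with H2 and C1 on N2 as the atoms to watch. The step is a rotation about the carbon-nitrogen bond in an N-aryl amide. C1 and H2 trade places: C1 is on the side of O3 at the outset, H2 at the finish. Geometries and energies were taken from a neural network potential, OrbMol v2.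

A forecaster was given a note on the starting form, the drawing and the kind of step, and no number. It reasoned that the start was the familiar secondary amide form, with H2 leaning toward the side-chain sulfur in a weak stabilising contact. It judged that the end form pushed the large fused rings toward the C5 methylene, lost that contact and aligned the dipoles less well, though the dichlorophenyl ring pressing on O3 at the start and N6 facing the C5 hydrogens at the end trimmed the gap, leaving the end form above the start. For the barrier it began from the loss of overlap between the nitrogen lone pair and the carbonyl, the usual cost in a plain secondary amide. It then reasoned that the electron-poor fused rings already competed for that lone pair at the start and kept accepting it at the saddle, which brought the barrier down. It also pictured C4-N2 losing partial double bond character and growing longer at the saddle.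

Now turn to the calculation. OrbMol v2 was fitted to ωB97M-V in def2-TZVPD. Watch the atoms around C4-N2 in sequence. The dihedral angle O3-C4-N2-H2 moves from about 170° at the outset to 127° at the top and to about 10° at the finish, and the torsion angle O3-C4-N2-C1 runs from about -5° through -88° at the top to about -165°. At the outset C4-N2 is 1.40 Å, at the top 1.45 Å, at the finish 1.40 Å. The angle sum at N2 is 360° at the outset, about 350° at the top and 360° at the finish. C5-C4 turns as well on the way, and the group joined through N2-C1 turns as well. C4-C5 goes from 1.53 Å at the outset to 1.51 Å at the top and to 1.52 Å at the finish, and the departure from flat about N2-C1 moves from about 20° at the outset to about 5° at the top and to about 15° at the finish.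

Then come the energies. Barriers start from the starting form, as gas-phase electronic energy. Your answer is this: the turn meets a 3.9 kcal/mol barrier. The barrier belongs to a single initial conformer. The end lies 4.6 kcal/mol below the start, which leaves a barrier of 8.5 kcal/mol for the way back. Just one of the two paths over the top was calculated.

Last, set the forecaster's reasoning beside these results. On the barrier the forecaster named 16.0 kcal/mol, which is 12.1 kcal/mol too high. On end minus start the forecaster offered 4.5 kcal/mol, which is 9.1 kcal/mol too high. For the axis at the transition state the guess, 1.45 Å, equals what was computed.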